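A forecaster handed this step saw the structures, the bonds that change, the level and the medium, and it saw no number of the calculation: no energy, no distance, no bond order and no charge. The step as drawn is `C[C@:1](C1CC1)([C:4](=[O:7])[O-:6])[N+:8](=[O:2])[O-:3]>>C/[C:1](C1CC1)=[N+:8](\[O-:2])[O-:3].[C:4](=[O:7])=[O:6]`. The step drawn here, read from left to right, is a loss of carbon dioxide from a nitroacetate anion.

On the left, C1 bears four different groups: a methyl group, a cyclopropyl ring of three carbons, the nitro group on N8 with its oxygens O2 and O3, and the carboxylate carbon C4 with its oxygens O6 and O7. The negative charge of the carboxylate is drawn on O6. The nitro group is drawn with a positive N8, a double bond to O2 and a negative O3. On the right stand two separate molecules. C4-C1 breaks. C4 leaves with O6 and O7 as carbon dioxide, so O6-C4 rises to a double bond. C1 keeps its methyl group and its cyclopropyl ring. C1-N8 rises to a double bond and N8-O2 drops to a single bond, which leaves N8 with two negative oxygens.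

The forecaster reasoned that the electron pair of C4-C1 would stay on C1 and pass at once onto the nitro group. It judged the nitro group to be among the best acceptors for charge on an adjacent carbon. Such a group should stabilise the departing pair already at the transition state, and the barrier should lie well below that of a plain aliphatic carboxylate. The cyclopropyl ring might lend some conjugative stabilisation to the flattening C1. The methyl group should matter little. The forecaster assumed that the whole cost would lie in stretching C4-C1 and in flattening C1 and the carboxylate group. The forecaster expected a well stabilised anion and a released gas to put the transition state in a central position. C4-C1 should be noticeably stretched there, and C1 should be partly planar.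

The optimised saddle point has a single imaginary frequency of 361i cm-1. Along the path the bonds change in one stage. Now the breaking bond. The path opens with a C4-C1 distance of 1.58 Å at the reactant end of the path and reaches a C4-C1 distance of 2.29 Å at the transition state. The forecast of 2.10 Å for C4-C1 is 0.19 Å shorter than the calculated value.

For the electronic structure, charges are IAO charges and bond orders are Wiberg bond orders in the IAO basis, at B3LYP-D3(BJ)/ma-def2-SVP (with p functions on hydrogen). The carboxylate carbon starts with a charge of 0.52 e on C4 at the reactant end of the path and then stands at a charge of 0.62 e on C4 at the transition state. The other end of the breaking bond starts with a charge of 0.03 e on C1 at the reactant end of the path and then stands at a charge of -0.04 e on C1 at the transition state. At the saddle point the breaking bond appears as C4-C1 with a bond order of 0.22. The leaving group shows O6-C4 with a bond order of 1.79 and C4-O7 with a bond order of 1.79. On the side of the nitro group, the same point shows C1-N8 with a bond order of 1.25, N8-O2 with a bond order of 1.25 and N8-O3 with a bond order of 1.25. C4-C1 has covered 75% of the way to its product bond order. As for the place of the saddle point on the path, the blind forecast that the transition state would be central does not hold: the saddle point is late.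

Next come the energies. For these, unless something else is named, barriers are counted from the reactant at its lowest located minimum and given in free energy (harmonic, 1 atm), in a conductor-like polarizable continuum model of water, at ωB97M-V/def2-TZVP//B3LYP-D3(BJ)/ma-def2-SVP (with p functions on hydrogen); the geometries were optimised in that medium too. The barrier, counted from the reactant at its lowest located minimum, rises by 5.2 kcal/mol on the way from the gas phase into a conductor-like polarizable continuum model of dichloromethane, at B3LYP-D3(BJ)/ma-def2-SVP (with p functions on hydrogen), both on the geometries optimised in a conductor-like polarizable continuum model of water, in electronic energy. The barrier, counted from the reactant at its lowest located minimum, rises by 5.7 kcal/mol on the way from the gas phase into a conductor-like polarizable continuum model of acetonitrile, at B3LYP-D3(BJ)/ma-def2-SVP (with p functions on hydrogen), both on the geometries optimised in a conductor-like polarizable continuum model of water, in electronic energy. The barrier, counted from the reactant at its lowest located minimum, rises by 5.8 kcal/mol on the way from the gas phase into a conductor-like polarizable continuum model of water, at B3LYP-D3(BJ)/ma-def2-SVP (with p functions on hydrogen), both on the geometries optimised in a conductor-like polarizable continuum model of water, in electronic energy. For the two sides of the drawn reaction, the calculation arrives at a reaction energy that comes to 2.2 kcal/mol in free energy (harmonic, 1 atm) between the separate, relaxed molecules of the two sides at ωB97M-V/def2-TZVP//B3LYP-D3(BJ)/ma-def2-SVP (with p functions on hydrogen) in a conductor-like polarizable continuum model of water. Then the barrier itself. Level after level on the same structures (the saddle point and the minima on both sides, from B3LYP-D3(BJ)/ma-def2-SVP (with p functions on hydrogen)), the barrier in free energy (harmonic, 1 atm) above the reactant at its lowest located minimum in a conductor-like polarizable continuum model of water reads 11.7 kcal/mol at B3LYP-D3(BJ)/ma-def2-SVP (with p functions on hydrogen), 9.7 kcal/mol at B3LYP-D3(BJ)/def2-TZVP, 13.0 kcal/mol at PBE0-D3(BJ)/def2-TZVP, 15.1 kcal/mol at ωB97X-D/def2-TZVP and 16.7 kcal/mol at ωB97M-V/def2-TZVP. The blind forecast of 21.0 kcal/mol for the barrier in free energy (harmonic, 1 atm) above the reactant at its lowest located minimum at ωB97M-V/def2-TZVP//B3LYP-D3(BJ)/ma-def2-SVP (with p functions on hydrogen) in a conductor-like polarizable continuum model of water lies 4.3 kcal/mol over the calculated value.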